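`C[C:9]#[N+:5][C-:3](c1ccc(Br)cc1)[CH:7]=[CH2:8]>>C[C:9]1=[N:5][C:3](c2ccc(Br)cc2)=[CH:7][CH2:8]1`

`CO[C-:3]([CH:7]=[CH2:8])[N+:5]#[C:9]C>>CO[C:3]1=[CH:7][CH2:8][C:9](C)=[N:5]1`

The two reactions shown share their class: either one, taken from left to right as drawn, is a 1,5-electrocyclisation of a C-vinyl nitrile ylide.

In both reactions the same five atoms make up the reacting chain, C8, C7, C3, N5 and C9 in that order, and C9 carries a methyl group. On the left-hand side of the 4-bromophenyl member and of the methoxy member stands an open chain: C3 bears the formal negative charge and a vinyl group made of C7 and C8, while N5 bears the formal positive charge and is joined to C9 by a triple bond. On the right-hand side of each stands a neutral five-membered ring with one nitrogen atom. The new bond of that ring is C9-C8, between the two ends of the chain. C3-C7 rises to a double bond, and C7-C8 drops to a single bond. C9-N5, triple on the left-hand side, is double on the right-hand side, and the formal charges on C3 and N5 are gone. The one group that is changed stands on C3, an atom whose bonds change, on both sides of each reaction. In the 4-bromophenyl member a ring carbon of that group is bonded to C3, and the bromine stands para to this carbon, further off from the changing bonds. In the methoxy member the oxygen of the group is bonded to C3, and the methyl group lies one bond beyond it.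

Lower means more negative or less positive, and a lower member is named only where the two differ by more than 1.0 kcal/mol; the structures of reactants and products were optimised once, at B3LYP-D3(BJ)/def2-SVP, and both levels use them; gas phase and electronic energy are common to the four reaction energies; one definition serves both members: right-hand side less left-hand side, taken between the reactant and the product, each at its lowest located minimum.

At B3LYP/def2-SVP the 4-bromophenyl member shows a reaction energy of -42.8 kcal/mol, the methoxy member one of -44.9 kcal/mol: the methoxy member is lower in reaction energy by 2.1 kcal/mol.

At B3LYP-D3(BJ)/def2-SVP the reaction energy of the 4-bromophenyl member is -43.2 kcal/mol and that of the methoxy member -45.8 kcal/mol: a difference of 2.6 kcal/mol, and the methoxy member lies lower.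

The difference, the methoxy member's reaction energy less the 4-bromophenyl member's, is what a formal exchange would cost or give: the methoxy member's reaction forwards together with the 4-bromophenyl member's backwards.

The step from B3LYP/def2-SVP to B3LYP-D3(BJ)/def2-SVP changes the reaction energy of the 4-bromophenyl member by -0.4 kcal/mol and that of the methoxy member by -0.9 kcal/mol; the difference between the two changes by 0.5 kcal/mol, from -2.1 kcal/mol to -2.6 kcal/mol.

Within the class (112 counted pairs from 98 reactions), the median sizes are 0.9 kcal/mol for the shift of a reaction energy and 0.5 kcal/mol for the change of a difference; in eight pairs out of ten the change stays at 1.0 kcal/mol or less; ranking is possible at B3LYP/def2-SVP for 85 pairs: at B3LYP-D3(BJ)/def2-SVP the ranking comes out the same in 77, opposite in none, too close to call in 8; this pair is part of that count.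

Given a further pair from this class, estimate the difference at B3LYP-D3(BJ)/def2-SVP by the one at B3LYP/def2-SVP; eight times out of ten the two lie within 1.0 kcal/mol; in 77 of the 85 ranked pairs the lower member stays the same; one reaction energy alone shifts by 0.9 kcal/mol in the median, more than the 0.5 kcal/mol of a difference but short of double; what is measured is the change of level, not the error of either level.

In this pair the difference changes by 0.5 kcal/mol, within the rule's 1.0 kcal/mol; the methoxy member stays the lower member, at B3LYP/def2-SVP and at B3LYP-D3(BJ)/def2-SVP.

How often such an estimate holds was counted on some computed cases of the class; for further cases it may hold less often.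

With the geometries unchanged, a better level, ωB97M-V/def2-TZVP, gives reaction energies of -52.4 kcal/mol for the 4-bromophenyl member and -54.4 kcal/mol for the methoxy member.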